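Student: Can you take me through this step, bond by bond?

Tutor: Gladly. Here is the step as drawn: `C[C:6]#[CH:3].CO[B:5](OC)[Cl:9]>>CO[B:5](OC)/[C:6](C)=[CH:3]\[Cl:9]`. Begin with what sits on the reacting atoms. In the alkyne, C6 carries a methyl group and C3 carries a hydrogen. On the other side, B5 carries two methoxy groups as well as Cl9. The step drawn here, read from left to right, is a haloboration of an alkyne, boron and the halogen adding to one side over four centres. Partner A is `[CH:3]#[C:6]C`, which bears C3 and C6, and partner B is `CO[B:5]([Cl:9])OC`, which bears B5 and Cl9.

Now count the changes in the drawing. Two new bonds form, C6-B5 and C3-Cl9, and B5-Cl9 breaks, all in the same step. C6-C3 is drawn triple on the left and double on the right. That leaves several questions open. How many stages does the path have? How long are the three bonds at the transition state, and how far has each one come? Which partner gives electrons? What does it cost to bend the partners into shape, how high is the barrier, and where does the step end?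

Take the path itself. In the calculation, the path runs in one stage. The optimised saddle point has C6-B5 at 1.75 Å and C3-Cl9 at 2.42 Å and B5-Cl9 at 2.09 Å at the transition state. For comparison, the two ends of the path contain B5-Cl9 measuring 1.80 Å at the reactant end of the path, C6-B5 measuring 1.58 Å at the product end of the path and C3-Cl9 measuring 1.76 Å.

Lengths alone leave the progress of each bond open, and for that we need a yardstick: by bond order is meant the Wiberg bond order in the IAO basis, by charge the IAO charge, at B3LYP-D3(BJ)/def2-SVP. C6-B5 stands at 59% of its change in bond order at the transition state, C3-Cl9 stands at 28% of its change in bond order, and B5-Cl9 stands at 45% of its change in bond order. Now compare the two new bonds: at the transition state, C3-Cl9 is less advanced than C6-B5. Looking at the three bonds as a set, on average the three forming and breaking bonds stand at 44% of their change in bond order at the transition state, and the transition state is central.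

Next, the electrons. Which way do they go? Partner A has given up 0.25 e of charge at the transition state, and partner B has taken up 0.25 e of charge at the transition state. Within partner B, the chlorine shows a charge of -0.17 e on Cl9 at the reactant end of the path and a charge of -0.30 e on Cl9 at the transition state. And the orbital gaps between the partners? The gap from the HOMO of partner A to the LUMO of partner B at B3LYP-D3(BJ)/def2-SVP, 8.3 eV, is smaller than the gap from the HOMO of partner B to the LUMO of partner A at B3LYP-D3(BJ)/def2-SVP, 9.3 eV.

Now we can turn to energies. The level is PBE0-D3(BJ)/def2-TZVP//B3LYP-D3(BJ)/def2-SVP in the gas phase, the energies are given in electronic energy and a barrier is counted from the separated molecules, unless something else is named. What does bending each partner cost? The electronic distortion energy of partner B at B3LYP-D3(BJ)/def2-SVP in the gas phase, 40.1 kcal/mol, is larger than that of partner A, 13.8 kcal/mol. The two partners then attract each other once they are in shape, and the 13.8 kcal/mol of electronic energy to distort partner A, the 40.1 kcal/mol of electronic energy to distort partner B and the electronic interaction energy of -25.1 kcal/mol between them add up to the barrier of 28.8 kcal/mol in electronic energy above the separated molecules at B3LYP-D3(BJ)/def2-SVP in the gas phase. For the height of the step, the calculation gives a 30.2 kcal/mol barrier above the separated molecules, in electronic energy at PBE0-D3(BJ)/def2-TZVP//B3LYP-D3(BJ)/def2-SVP in the gas phase. Where does the step end? Its balance is a -16.7 kcal/mol reaction energy between the separate, relaxed molecules of the two sides, in electronic energy at PBE0-D3(BJ)/def2-TZVP//B3LYP-D3(BJ)/def2-SVP in the gas phase.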